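`ClC[C:1](CCl)=[O+:3][O-:9].[OH2:7]`

Three bonds have to be made or broken, C1-O7, O9-H7 and O7-H7, in `ClC[C:1](CCl)=[O+:3][O-:9].[OH2:7]>>ClC[C:1](CCl)([O:3][OH:9])[OH:7]`. The step drawn here, read from left to right, is an addition of the O-H bond of a single water or alcohol molecule across a carbonyl oxide, computed in the gas phase.

What are the two molecules on the left? One is `[O-:9][O+:3]=[C:1](CCl)CCl`, in which C1 is drawn double to O3, O3 carries a positive formal charge and the terminal O9 a negative one. Both chloromethyl groups stand on C1. The other is the water molecule `[OH2:7]`, whose O7 holds H7.

What stands on the right? A single molecule, `OOC(O)(CCl)CCl`.

Which bonds are new there, and which is gone? C1-O7 forms, joining the water oxygen to the central carbon of the carbonyl oxide. O9-H7 forms, and the terminal oxygen carries that hydrogen. O7-H7 breaks, and O7 stands on C1 as a hydroxy group. C1-O3 drops to a single bond, and the formal charges on O3 and O9 are gone.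

Energies, geometries and harmonic frequencies alike come from B3LYP-D3(BJ)/def2-SVP, gas phase; each reaction energy is the difference between the separate, relaxed molecules of the two sides: what the product side has, less what the reactant side has; the class is one in which two molecules become one; each species counts as an ideal gas at 1 atm, 298.15 K. For this step the calculation gives a reaction energy of -50.0 kcal/mol in electronic energy and of -34.9 kcal/mol in free energy: its correction is +15.1 kcal/mol. The entropy term alone comes to +11.9 kcal/mol: the product is one molecule where two moved and turned freely, and that motion is now vibration; beside the entropy term stands +3.2 kcal/mol of zero-point energy and thermal enthalpy. Across all classes, over 22,021 computed steps in which two molecules become one (none larger than 28 non-hydrogen atoms), the median correction is +18.1 kcal/mol, four in five from +16.1 kcal/mol to +19.7 kcal/mol; for a step whose class is not counted, that gives: electronic reaction energy plus 18.1 kcal/mol, margin 2.0 kcal/mol. That count is mostly of cycloadditions, though, and a whole class of any kind can lie outside its margin, often at about 15 kcal/mol. For the 95 steps counted in this class alone the correction has a median of +15.4 kcal/mol and spans +13.6 kcal/mol to +16.6 kcal/mol in four cases of five; the step told here stands inside that range. To estimate the reaction energy in free energy of a further step of this class, add 15.4 kcal/mol to its electronic reaction energy and allow 1.8 kcal/mol (how far that range reaches from its median); a margin here is on the correction alone, not on the reaction energy's own accuracy. This step by the coarser rule: -31.9 kcal/mol, against -34.9 kcal/mol from the calculation, a gap of 3.0 kcal/mol, outside that rule's margin of 2.0 kcal/mol. The class's rule on this step: -50.0 kcal/mol plus 15.4 kcal/mol gives -34.6 kcal/mol, 0.3 kcal/mol from the computed -34.9 kcal/mol, inside the class's margin of 1.8 kcal/mol; here the class's rule comes nearer.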